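In the labelled reaction `C/[CH:1]=[CH:3]/CCC/[CH:8]=[C:9](\C(F)(F)F)[CH:4]=[CH2:6]>>C[C@@H:1]1[CH2:6][CH:4]=[C:9](C(F)(F)F)[C@H:8]2CCC[C@H:3]21`, a trifluoromethyl group sits on C9, a methyl group sits on C1, and a chain of three methylene units joins C3 to C8. The step drawn here, read from left to right, is an intramolecular Diels-Alder reaction. The reactant is an open-chain triene, with double bonds drawn at C6-C4, C9-C8 and C1-C3. Two of these, C6-C4 and C9-C8, are linked through the single bond C4-C9 and make up the diene, whose ends are C6 and C8. The dienophile is C1-C3, in the same molecule at the other end of the chain. C6 is a methylene end with two hydrogens, whereas C8, C3 and C1 each carry one hydrogen. Of the inner diene carbons, C4 carries one hydrogen and C9 carries none. The product is a bicyclic molecule with one carbon-carbon double bond. Its six-membered ring runs through C1, C6, C4, C9, C8 and C3, and it shares the C8-C3 bond with a five-membered ring that holds the three methylene units. Two bonds form: C6-C1 and C8-C3. C6-C4, C9-C8 and C1-C3 each drop to a single bond, which removes the three double bonds of the reactant, and C4-C9 rises to a double bond. Both levels are run on one set of geometries, from B3LYP-D3(BJ)/def2-SVP; each reaction energy is taken between the reactant and the product, each at its lowest located minimum; the comparison is of electronic energies in the gas phase. For this step the calculation gives a reaction energy of -36.9 kcal/mol at B3LYP/def2-SVP and of -39.0 kcal/mol at B3LYP-D3(BJ)/def2-SVP: the reaction energy shifts by -2.1 kcal/mol. For this class (360 counted steps), shifts run from -7.7 kcal/mol to -2.5 kcal/mol in eight cases of ten, with a median of -5.7 kcal/mol; among those counted, this step lies over that span. Given a further step of the class, its reaction energy at B3LYP/def2-SVP less 5.7 kcal/mol stands for the one at B3LYP-D3(BJ)/def2-SVP, usually to within 3.2 kcal/mol, that span's farthest reach from its median; the margin tells how well the one level can stand in for the other in this class, not how accurate either is. Applied to this step, the rule turns -36.9 kcal/mol into -42.6 kcal/mol (less 5.7 kcal/mol); the value computed at B3LYP-D3(BJ)/def2-SVP is -39.0 kcal/mol; the difference, 3.6 kcal/mol, is outside the margin.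

How often such an estimate holds was counted on some computed cases of the class; for further cases it may hold less often.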